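`C[C:2](C)=[O+:8][O-:4].COCC1([SH:3])CC1`

The bonds to make are C2-S3 and O4-H3, and the bond to break is S3-H3, in `C[C:2](C)=[O+:8][O-:4].COCC1([SH:3])CC1>>COCC1([S:3][C:2](C)(C)[O:8][OH:4])CC1`. As drawn, from left to right, this step is an addition of the S-H bond of a single thiol molecule across a carbonyl oxide, computed in the gas phase. In the carbonyl oxide, C2 carries two methyl groups and a double bond to O8, which has a formal positive charge. O8 is singly bonded to the terminal oxygen O4, which has a formal negative charge and bears no hydrogen. The thiol is built on a cyclopropane, a ring of three carbons. One ring carbon of the thiol carries a methoxymethyl group and the sulfur S3, and S3 carries H3. The product side holds a single molecule with no formal charges, a hydroperoxide and a thioether in one structure. H3 passes from S3 to O4, and C2 takes its place on S3. C2-O8 drops to a single bond. C2 then has four single bonds, to the two methyl carbons, S3 and O8. The atoms O8, O4 and H3 make up a hydroperoxy group on C2, and S3 links C2 to the ring carbon. By reaction energy is meant the difference between the separate, relaxed molecules of the two sides; all energies are electronic energies in the gas phase; one set of geometries, optimised at B3LYP-D3(BJ)/def2-SVP, serves both levels. At B3LYP-D3(BJ)/def2-SVP this step's reaction energy is -47.1 kcal/mol; at B3LYP-D3(BJ)/def2-TZVP it is -39.8 kcal/mol: a shift of +7.3 kcal/mol. For this class (92 counted steps), shifts run from +5.2 kcal/mol to +7.4 kcal/mol in eight cases of ten, with a median of +6.0 kcal/mol; among those counted, this step lies inside that span. As to a further step of the class, its reaction energy at B3LYP-D3(BJ)/def2-SVP plus 6.0 kcal/mol stands for the one at B3LYP-D3(BJ)/def2-TZVP, allowing 1.4 kcal/mol, as far as that span reaches from the median; the margin is on the shift between the two levels alone, not on how accurate either level is. Applied to this step, the rule turns -47.1 kcal/mol into -41.1 kcal/mol (plus 6.0 kcal/mol), where B3LYP-D3(BJ)/def2-TZVP gives -39.8 kcal/mol, a gap of 1.3 kcal/mol, inside the margin; taken over unchanged, the value at B3LYP-D3(BJ)/def2-SVP would lie 7.3 kcal/mol from the one at B3LYP-D3(BJ)/def2-TZVP.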